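Reading the groups off the drawing: the imine `C[C:4](C)=[N:8]c1ccc(Br)cc1` has two methyl groups on C4 and a para-bromophenyl group on N8, and the amine borane `[BH3-:3][NH3+:1]` has three hydrogens on B3 and three on N1. The whole step with its labels: `[BH3-:3][NH3+:1].C[C:4](C)=[N:8]c1ccc(Br)cc1>>[BH2:3][NH2:1].C[CH:4](C)[NH:8]c1ccc(Br)cc1`. As drawn, from left to right, this step is a transfer of two hydrogens from an amine borane to an imine.

Notes to self on the amine borane: B3 and N1 are bonded to each other, B3 carries a formal negative charge and N1 a formal positive one. Of the three hydrogens on boron, the one that reacts is H3. Of the three on nitrogen, the one that reacts is H1. The remaining two on each atom stay where they are.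

On the imine side, C4 and N8 share a double bond. C4 carries its two methyl groups and no hydrogen. N8 carries the aryl ring and no hydrogen. The bromine stands para to N8 on that ring, away from the named atoms.

Now the bond list, and keep the pairing straight. H3 is the hydrogen from boron, and it goes to carbon: B3-H3 breaks and H3-C4 forms. H1 is the hydrogen from nitrogen, and it goes to the other nitrogen: H1-N1 breaks and H1-N8 forms. C4-N8 drops to a single bond.

What is new in the amine `C[CH:4](C)[NH:8]c1ccc(Br)cc1`: C4 now bears a hydrogen beside its two methyl groups, and N8 bears one beside its ring. Formal charges are gone from B3 and N1, which each bear two hydrogens in `BN`.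

Both barriers are electronic energies in the gas phase, counted from the separated molecules, on geometries from B3LYP-D3(BJ)/def2-SVP. This step's barrier is 13.3 kcal/mol at B3LYP/def2-SVP and 5.3 kcal/mol at B3LYP-D3(BJ)/def2-SVP: it moves by -8.0 kcal/mol. Of its class 44 steps are computed alike: for them that move has a median of -7.4 kcal/mol, and eight of ten lie between -8.0 kcal/mol and -6.5 kcal/mol: this step lies at the lower edge of that span. Add the class's median to a barrier at B3LYP/def2-SVP: in eight of ten or more of these steps the sum lay within 0.9 kcal/mol of the barrier at B3LYP-D3(BJ)/def2-SVP; on a next step of the class allow for as much. This step's own sum, 5.9 kcal/mol, misses its barrier at B3LYP-D3(BJ)/def2-SVP by 0.6 kcal/mol: within the allowance. With the geometries unchanged, a better level, ωB97M-V/def2-TZVP, gives this step a barrier of 12.4 kcal/mol.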